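Question: how high is the barrier for moving the terminal alkyne hydrogen of `C#CC(=O)[C@H]1CN1` onto its carbonyl oxygen, and what does the transition state look like?

The forecaster could see the two drawn structures, the list of bonds that change, the level and the medium; it could see no number of the calculation. The labelled reaction is `C1N[C@H]1[C:6](=[O:9])[C:8]#[CH:2]>>C1N[C@H]1[C+:6]([OH:9])[C:8]#[C-:2]`. Read off the drawing, H2 sits on the terminal alkyne carbon C2, C2 is triply bonded to C8, C8 is joined to the carbonyl carbon C6, and C6 carries O9 and the aziridine ring. In the step C2-H2 breaks and O9-H2 forms. The product `[C-:2]#[C:8][C+:6]([OH:9])[C@H]1CN1` is drawn with a formal positive charge on C6 and a formal negative charge on C2. The reacting atoms H2, C2, C8, C6 and O9 make a ring of five atoms at the transition state.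

The forecaster reasoned that separating charge inside one molecule with nothing around it would be very costly. It thought that lone-pair donation from the new hydroxyl oxygen and weak help from the aziridine ring could not pay for that cost. The forecaster concluded that the product should lie high above the reactant, and that the transition state should therefore look like the product. The forecaster argued that the alkyne would prefer C8, C2 and H2 in a line, so that bending H2 round toward O9 should add a further penalty. From these two costs it expected a barrier well beyond that of an ordinary proton transfer. For the geometry, the forecaster expected the bond from carbon to hydrogen to be considerably stretched, and it expected the bond from oxygen to hydrogen to be close to its final length.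

Now the calculation, geometry first. For reference, the calculation gives C2-H2 at 1.07 Å at the reactant end of the path and O9-H2 at 0.97 Å at the product end of the path. The saddle point shows O9-H2 at 1.38 Å and C2-H2 at 1.80 Å at the transition state. How far each bond has changed needs a definition: by bond order is meant the Wiberg bond order in the IAO basis, by charge the IAO charge, at B3LYP-D3(BJ)/def2-SVP. With that measure, C2-H2 stands at 85% of its change in bond order at the transition state, while O9-H2 stands at 43% of its change in bond order. The calculation also finds that along the path the bonds change in one stage.

The question of height needs a convention: energies are given in electronic energy at M06-2X/def2-TZVP//B3LYP-D3(BJ)/def2-SVP in the gas phase, unless something else is named, and a barrier is counted from the minimum at the reactant end of the path. The calculation gives a barrier of 80.5 kcal/mol in electronic energy above the minimum at the reactant end of the path at M06-2X/def2-TZVP//B3LYP-D3(BJ)/def2-SVP in the gas phase. Across the step it gives a reaction energy of 46.0 kcal/mol in electronic energy between the minima at the two ends of the path at M06-2X/def2-TZVP//B3LYP-D3(BJ)/def2-SVP in the gas phase.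

The guesses can now be taken one at a time. On the height: the blind forecast of 76.0 kcal/mol for the barrier in electronic energy above the minimum at the reactant end of the path at M06-2X/def2-TZVP//B3LYP-D3(BJ)/def2-SVP in the gas phase came out 4.5 kcal/mol too low. On where the saddle point lies along the path: the blind forecast that the transition state would be late holds: the saddle point is late. On the forming bond: the blind forecast of 1.14 Å for O9-H2 at the transition state came out 0.24 Å too short. On the breaking bond: the forecast of 1.45 Å for C2-H2 came out 0.35 Å too short.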